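In the reactant of `C[Se@:2](=[O:9])[CH2:8][CH2:1]CC#N>>C[Se:2][OH:9].N#CC[CH:1]=[CH2:8]`, the selenium atom Se2 carries a methyl group, the oxygen O9 by a double bond, and the methylene carbon C8 of a chain. C8 is joined to C1, which bears H1, a second hydrogen and a cyanomethyl group. As drawn, from left to right, this step is a selenoxide syn elimination. The reactant is one molecule, a selenoxide whose chain ends in the cyano group. The product side holds two molecules. One is a selenium compound with a methyl group on Se2 and a hydroxyl group made of O9 and the former H1. The other is an open-chain nitrile with a terminal alkene, C8 being its methylene end. H1 passes from C1 to O9: H1-O9 is the new bond, and H1-C1 is lost. C8-Se2 breaks, and C1-C8 rises to a double bond. The selenium-oxygen double bond of the reactant is drawn single on the product side. The geometries come from B3LYP-D3(BJ)/def2-SVP and stay the same at both levels; all energies are electronic energies in the gas phase; a reaction energy is the difference between the separate, relaxed molecules of the two sides. The reaction energy of this step is 3.4 kcal/mol at M06-2X/def2-TZVP, 4.0 kcal/mol at ωB97M-V/def2-TZVP: a shift of +0.6 kcal/mol. In this class, with 99 steps counted, the median shift is +1.0 kcal/mol, with eight of ten between +0.6 kcal/mol and +1.4 kcal/mol; among those counted, this step lies at the lower end of that span. Given a further step of the class, add 1.0 kcal/mol to its reaction energy at M06-2X/def2-TZVP to estimate the one at ωB97M-V/def2-TZVP; 0.4 kcal/mol is the margin, as far as that span reaches from the median; what the margin covers is the shift's spread among the counted steps, not the error of either level. This step by the rule: 3.4 kcal/mol plus 1.0 kcal/mol comes to 4.4 kcal/mol, against 4.0 kcal/mol at ωB97M-V/def2-TZVP; the difference, 0.4 kcal/mol, is inside the margin.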